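`C[C:3](=[O:1])[NH:4][CH2:9]O`

Look at the ring in which the bonds change: O1, C3, N4 and C9, the four reacting atoms that close into a ring at the saddle point. Start from the reactant `C[C:3](=[O:1])[NH:4][CH2:9]O`. Here C9, the methylene carbon that carries the hydroxyl group, is bonded to N4, and N4 is bonded to the carbonyl carbon C3, which holds O1 by a double bond. Now read the product `[H]/[N:4]=[C:3](\C)[O:1][CH2:9]O`. Where is C9 now? It sits on O1. So C9-N4 breaks and C9-O1 forms, and the hydroxymethyl group has moved from nitrogen to oxygen across C3. What happens to the two bonds at C3? As drawn, C3-O1 drops to a single bond and C3-N4 rises to a double bond. N4 keeps its hydrogen throughout.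

You now have the step. The saddle point and the minima on both sides of it were optimised at B3LYP-D3(BJ)/def2-SVP, and every other level you will meet today is a single point on those structures. How high is the climb from the amide to the saddle point, and how does that number look once you change the level? Before any energy, fix the convention: what follows is electronic energy at B3LYP-D3(BJ)/def2-SVP in the gas phase wherever nothing else is named, with each barrier counted from the minimum at the reactant end of the path.

Begin with the geometry's own level, for which the calculation finds a 64.2 kcal/mol barrier in electronic energy above the minimum at the reactant end of the path at B3LYP-D3(BJ)/def2-SVP in the gas phase. Where does the path end? At the product minimum, with a reaction energy of 19.8 kcal/mol in electronic energy between the minima at the two ends of the path at B3LYP-D3(BJ)/def2-SVP in the gas phase.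

What does the dispersion term do here? Take it away and you get a 64.3 kcal/mol barrier in electronic energy above the minimum at the reactant end of the path at B3LYP/def2-SVP//B3LYP-D3(BJ)/def2-SVP in the gas phase; at B3LYP-D3(BJ)/def2-SVP, in electronic energy, the D3(BJ) dispersion term moves the barrier, counted from the minimum at the reactant end of the path, by 0.1 kcal/mol, which counts as about the same. The energy of reaction comes out there as a reaction energy of 19.3 kcal/mol in electronic energy between the minima at the two ends of the path at B3LYP/def2-SVP//B3LYP-D3(BJ)/def2-SVP in the gas phase.

Now turn to the remaining level. For the same climb you read a 69.2 kcal/mol barrier in electronic energy above the minimum at the reactant end of the path at M06-2X/def2-TZVP//B3LYP-D3(BJ)/def2-SVP in the gas phase. Alongside it stands a reaction energy of 17.3 kcal/mol in electronic energy between the minima at the two ends of the path at M06-2X/def2-TZVP//B3LYP-D3(BJ)/def2-SVP in the gas phase. And the shift in the climb? Set against B3LYP-D3(BJ)/def2-SVP, M06-2X/def2-TZVP//B3LYP-D3(BJ)/def2-SVP raises the barrier, counted from the minimum at the reactant end of the path, by 5.0 kcal/mol, both in electronic energy in the gas phase.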